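Start with what is on the page. `Cl[C:2]([CH:6]=[CH2:9])=[CH2:1]` is a diene with a chlorine on the inner carbon C2. The terminus C1 is bonded to that chlorine-bearing carbon, and the other terminus, C9, is bonded to C6, which bears a hydrogen. `C[C:4](C=O)=[CH2:8]` is the dienophile: C4 carries a methyl group and a formyl group, and its partner C8 is a plain methylene end. Neither molecule has two matching ends, and that gives the fork.

There are two ways to line the ends up. On the meta paths, drawn for the endo meta case as `Cl[C:2]([CH:6]=[CH2:9])=[CH2:1].C[C:4](C=O)=[CH2:8]>>C[C@@:4]1(C=O)[CH2:1][C:2](Cl)=[CH:6][CH2:9][CH2:8]1`, C9-C8 and C1-C4 form, giving `C[C@]1(C=O)CCC=C(Cl)C1`. On the para paths, drawn for the endo para case as `Cl[C:2]([CH:6]=[CH2:9])=[CH2:1].C[C:4](C=O)=[CH2:8]>>C[C@@:4]1(C=O)[CH2:9][CH:6]=[C:2](Cl)[CH2:1][CH2:8]1`, C9-C4 and C1-C8 form, giving `C[C@@:4]1(C=O)[CH2:9][CH:6]=[C:2](Cl)[CH2:1][CH2:8]1`. Either way two new bonds close a six-membered ring. C6-C2 rises to a double bond, while C9-C6, C2-C1 and the dienophile's C8-C4 each drop to a single bond. Each pairing comes in two forms, endo and exo: the formyl group points towards the diene's two inner carbons in endo and away from them in exo. That makes four paths from one pair of molecules.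

The forecaster reasoned that the chlorine would act on the diene through its lone pair more than through its inductive pull. It reasoned that this would make C9 pair best with C4, and that the better orbital coefficient match would point the same way. The forecaster expected that both para paths would lie below both meta paths. The forecaster judged that the formyl group over the diene would gain only a little. The forecaster thought that the exo form would lie slightly below the endo form in each pairing. The forecaster expected that the split between para and meta would be larger than the split between endo and exo.

What follows is electronic energy at ωB97M-V/def2-TZVP on geometries from B3LYP-D3(BJ)/def2-SVP in the gas phase, with each barrier counted from the separated molecules, wherever nothing else is named. The blind forecast that the barriers would rise in the order the exo para path, the endo para path, the exo meta path and the endo meta path stays open: the calculation does not settle it: in rising order of the barrier in electronic energy above the separated molecules at ωB97M-V/def2-TZVP//B3LYP-D3(BJ)/def2-SVP in the gas phase: the exo para path, 19.7 kcal/mol, and the endo para path, 19.8 kcal/mol, and the exo meta path, 19.9 kcal/mol, and the endo meta path, 20.2 kcal/mol, about the same.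

Take the two para paths side by side: the barrier in electronic energy above the separated molecules at ωB97M-V/def2-TZVP//B3LYP-D3(BJ)/def2-SVP in the gas phase of the exo para path and that of the endo para path lie 0.1 kcal/mol apart, which counts as about the same. The exo para path and the endo para path lie too close to name a winner. Across the exo pair, the barrier in electronic energy above the separated molecules at ωB97M-V/def2-TZVP//B3LYP-D3(BJ)/def2-SVP in the gas phase of the exo meta path and that of the exo para path lie 0.2 kcal/mol apart, which counts as about the same. The whole series spans a range of 0.5 kcal/mol between the lowest and the highest value of the barrier in electronic energy above the separated molecules at ωB97M-V/def2-TZVP//B3LYP-D3(BJ)/def2-SVP in the gas phase in the series.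

Next, a look at the four transition states themselves. The bond orders are of Wiberg's kind, in the IAO basis and the charges are IAO charges, at B3LYP-D3(BJ)/def2-SVP. The transition state is early in all four paths. The structure on the endo meta path has C9-C8 at 2.05 Å and C1-C4 at 2.61 Å at the transition state of the endo meta path, and C9-C8 is further along than C1-C4 at the transition state of the endo meta path. The exo para path shows C9-C4 at 2.68 Å and C1-C8 at 2.03 Å at the transition state of the exo para path, and at the transition state of the exo para path, C1-C8 is further along than C9-C4. The endo para path has C9-C4 at 2.68 Å and C1-C8 at 2.05 Å at the transition state of the endo para path, and at the transition state of the endo para path, C1-C8 is further along than C9-C4. The exo meta path shows C9-C8 at 2.06 Å and C1-C4 at 2.58 Å at the transition state of the exo meta path, and at the transition state of the exo meta path, C1-C4 is less advanced than C9-C8.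

Now the charges, beginning with the diene's two ends. At one terminus, in rising order of the charge on C9 at the transition state: the endo para path, -0.26 e, and the exo para path, -0.26 e, about the same; the endo meta path, -0.23 e, and the exo meta path, -0.23 e, about the same. At the other, in rising order of the charge on C1 at the transition state: the endo meta path, -0.29 e, and the exo meta path, -0.28 e, about the same; the endo para path, -0.25 e, and the exo para path, -0.25 e, about the same. On the dienophile, the endo meta path has a charge of -0.24 e on C8 at the transition state of the endo meta path and a charge of -0.03 e on C4. The exo para path has a charge of -0.23 e on C8 at the transition state of the exo para path and a charge of -0.04 e on C4.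

Each path ends in a chlorinated ring bearing the methyl and formyl groups on one carbon. For these rings, in rising order of the reaction energy in electronic energy between the separate, relaxed molecules of the two sides at ωB97M-V/def2-TZVP//B3LYP-D3(BJ)/def2-SVP in the gas phase: the endo para path, -44.7 kcal/mol, and the exo para path, -44.7 kcal/mol, and the endo meta path, -44.6 kcal/mol, and the exo meta path, -44.5 kcal/mol, about the same.

The same four paths also carry a second set of barriers. These are a barrier on the endo meta path of 13.1 kcal/mol in electronic energy above the separated molecules at B3LYP-D3(BJ)/def2-SVP in the gas phase and a barrier on the exo para path of 12.0 kcal/mol in electronic energy above the separated molecules at B3LYP-D3(BJ)/def2-SVP in the gas phase. Beside them stand a barrier on the endo para path of 12.3 kcal/mol in electronic energy above the separated molecules at B3LYP-D3(BJ)/def2-SVP in the gas phase and a barrier on the exo meta path of 12.5 kcal/mol in electronic energy above the separated molecules at B3LYP-D3(BJ)/def2-SVP in the gas phase.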